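`C[C:5]([CH3:8])=[C:9](C)[C:3](C1CC1)=[O:7]>>C[C:5](=[CH2:8])/[C:9](C)=[C:3](/C1CC1)[OH:7]`

`C[C:5]([CH3:8])=[C:9](C)[C:3](c1ccc(C#N)cc1)=[O:7]>>C[C:5](=[CH2:8])/[C:9](C)=[C:3](/c1ccc(C#N)cc1)[OH:7]`

Read from left to right, both reactions drawn here are of one class: each is a [1,5] sigmatropic shift of hydrogen from a methyl group, cis to the carbonyl group, to the oxygen of an enone or enal, giving a dienol.

The core is common to the cyclopropyl member and the 4-cyanophenyl member: a ketone carbon, C3, double-bonded to O7 and single-bonded to C9, with C9 double-bonded to C5. C9 carries a methyl group. C5 carries two methyl groups, and one of them is C8, the carbon that holds H8. Walk along the chain and the atoms run C8, C5, C9, C3, O7, with H8 starting at one end and finishing at the other. In both members one bond breaks, H8-C8, and one forms, H8-O7. The bonds along the chain change with them: C8-C5 rises to a double bond, C5-C9 drops to a single bond, C9-C3 rises to a double bond and C3-O7 drops to a single bond.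

The one group that is changed sits on C3. C3 is itself one of the reacting atoms, with O7 on one side and C9 on the other, and its bond to the group is drawn single on both sides. In the cyclopropyl member the group is a saturated ring of three carbons. In the 4-cyanophenyl member it is a benzene ring with a cyano group at the position opposite the point of attachment.

Each product is a dienol, with a hydroxyl group at C3 and a terminal methylene group at C5. C5 and C9 each keep one methyl group, and the ring of each member stays on C3.

Every barrier below is an electronic energy at B3LYP-D3(BJ)/def2-SVP; both media use one set of geometries, optimised in the gas phase; either member's barrier starts from the reactant at its lowest located minimum; at 1.0 kcal/mol or less a gap counts as too close to call. In the gas phase the barrier is 26.5 kcal/mol for the cyclopropyl member and 27.6 kcal/mol for the 4-cyanophenyl member; between the two lies a gap of 1.1 kcal/mol, the cyclopropyl member being the lower. In a conductor-like polarizable continuum model of acetonitrile one finds a barrier of 27.6 kcal/mol for the cyclopropyl member and of 28.4 kcal/mol for the 4-cyanophenyl member: the two lie 0.8 kcal/mol apart, too close to call. The change from the gas phase to the conductor-like model of acetonitrile moves the cyclopropyl member's barrier by +1.1 kcal/mol and the 4-cyanophenyl member's by +0.8 kcal/mol; the gap, the 4-cyanophenyl member's barrier less the cyclopropyl member's, goes from +1.1 kcal/mol to +0.8 kcal/mol: a move of 0.3 kcal/mol. For the 148 pairs counted in this class, which 120 reactions make up, the same change of medium moves a barrier by 1.1 kcal/mol in the median and a pair's gap by 0.2 kcal/mol, sizes without sign; eight of ten gaps move by 0.4 kcal/mol or less; where the gap is called in the gas phase, in 54 pairs, the order holds in the conductor-like model of acetonitrile in 44, turns in none and is too close to call in 10; this pair is among those counted. With a further pair of the class in view, the estimate of the gap in the conductor-like model of acetonitrile is the gap in the gas phase, to within 0.4 kcal/mol in eight cases of ten; a barrier by itself moves by 1.1 kcal/mol in the median, at least twice as far as a gap (0.2 kcal/mol); what is counted is what the change of medium does to a pair's gap, not the error of the continuum model. Worked on this pair: a move of 0.3 kcal/mol, within the allowance of 0.4 kcal/mol; the cyclopropyl member has the lower barrier in the gas phase; in the conductor-like model of acetonitrile the two are too close to call.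

How often such an estimate holds was counted on some computed cases of the class; for further cases it may hold less often.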